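Let us read the structures as drawn, groups first: `N#CC[C@H:3]1[CH2:6][C:1](c2ccccc2)=[N:7]1>>N#CC/[CH:3]=[N:7]/[C:1](c1ccccc1)=[CH2:6]`. On the left stands a ring of four atoms: C1, N7, C3 and C6. C1 carries the phenyl group and is joined to N7 by a double bond. C3 carries one hydrogen and a cyanomethyl group, so the cyano group stands one carbon away from the ring. C6 is a ring methylene, bonded to C1 and to C3. N7 carries no substituent and is bonded to C1 and C3 alone.

As drawn, from left to right, this step is a four-electron ring opening of a 1-azetine.

On the right the ring is gone. The same atoms now run as a chain, C3, N7, C1, C6, with the cyanomethyl group still on C3, the phenyl group still on C1, and C6 a methylene end. We set the two sides against each other on the board. C6-C3 breaks. C6-C1 rises to a double bond. N7-C3 rises to a double bond. C1-N7 drops to a single bond. Each of the four ring atoms lies on bonds that change, and neither the phenyl ring nor the cyano group has a bond among them.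

Three matters stay open for us: the height of the barrier, the place of the transition state on the path, and how the bond changes are spread along it. We take them in turn, walking from the reactant end of the path to the product end, and we fix our terms for that walk. The level is B3LYP-D3(BJ)/def2-SVP in the gas phase and the energies are given in electronic energy, unless something else is named; a barrier is counted from the minimum at the reactant end of the path. By bond order is meant the Wiberg bond order in the IAO basis, by charge the IAO charge.

How high does this step stand? The calculation gives the step a barrier in electronic energy above the minimum at the reactant end of the path at B3LYP-D3(BJ)/def2-SVP in the gas phase that comes to 34.2 kcal/mol. Right beside it stands a barrier in electronic energy above the minimum at the reactant end of the path at ωB97M-V/def2-TZVP//B3LYP-D3(BJ)/def2-SVP in the gas phase that comes to 37.2 kcal/mol.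

Where does the transition state lie? The transition state comes at 38% of the stretch of the path in which the bonds change. Judged by how far the bond changes have come, the transition state is central.

Now to C6-C3, the bond that breaks. 38% into the stretch of the path in which the bonds change, the electronic energy at B3LYP-D3(BJ)/def2-SVP in the gas phase stands at 34.2 kcal/mol above the minimum at the reactant end of the path; C6-C3 is 2.12 Å long (bond order 0.57).

At which point of the stretch is C6-C3 half changed? C6-C3 is half changed at 41% of the stretch of the path in which the bonds change.

In how many stages do the bonds change? Along the path the bonds change in one stage.

Then we stay with C6-C3. 96% into the stretch of the path in which the bonds change, the electronic energy at B3LYP-D3(BJ)/def2-SVP in the gas phase stands at 14.6 kcal/mol above the minimum at the reactant end of the path; C6-C3 is 2.59 Å long (bond order 0.11). At 96% of that stretch the path is not yet at its end: the energy there lies 15.7 kcal/mol above the minimum at the product end of the path. For the whole step we have a -1.1 kcal/mol reaction energy in electronic energy between the minima at the two ends of the path at B3LYP-D3(BJ)/def2-SVP in the gas phase. With the geometries unchanged, a better level, ωB97M-V/def2-TZVP, gives this step a reaction energy of +2.8 kcal/mol. In electronic energy the step is therefore uphill, not downhill.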